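`C[N:6]=[C:7]=[N:8]c1ncco1.C[C:1](=[O:10])[OH:4]`

Which bonds change when this acid meets this carbodiimide, and what does the step cost?

Two bonds have to be made and one broken: N8-H4 and C7-O10 form and O4-H4 breaks, in the reaction `C[N:6]=[C:7]=[N:8]c1ncco1.C[C:1](=[O:10])[OH:4]>>C/[N:6]=[C:7](/[NH:8]c1ncco1)[O:10][C:1](C)=[O:4]`.

The step drawn here, read from left to right, is an addition of a carboxylic acid to a carbodiimide over a ring of six, giving the O-acylisourea.

One molecule is the carbodiimide: C7 stands between N6 and N8, with a double bond to each. N6 bears a methyl group, and N8 bears an oxazole ring, five atoms with one nitrogen and one oxygen, joined through the carbon that lies between those two. The other molecule is acetic acid: C1 bears a methyl group, a double bond to O10 and a single bond to O4, and O4 carries H4. Look closely at the two oxygens. The one that binds C7 is O10, the doubly bonded one, and the one that gives up H4 is O4. N8-C7 drops to a single bond. O10-C1 drops to a single bond, and C1-O4 rises to a double bond. The product holds a new link from C7 through O10 to C1, and N8 now bears the former H4 beside its ring and C7.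

Both barriers count from the separated molecules, at B3LYP-D3(BJ)/def2-SVP, with geometries and harmonic frequencies of that level, as ideal gases at 298.15 K and 1 atm each; in this class two molecules meet at the saddle point. To reach a free energy of activation the electronic barrier is corrected for zero-point energy, for thermal enthalpy and, through minus the temperature times its change, for entropy. This step has an electronic barrier of 4.4 kcal/mol; in free energy it stands at 13.9 kcal/mol: a correction of +9.5 kcal/mol. +11.6 kcal/mol is the entropy term by itself: where two molecules moved and turned freely, one unit does so at the saddle point, and the rest has become vibration. 53 of this class's steps give a median correction of +10.4 kcal/mol; their middle four fifths span +9.5 kcal/mol to +11.4 kcal/mol; the step told here lies at the lower end of that range. With only the electronic barrier of a further step in hand: add 10.4 kcal/mol, keep 1.0 kcal/mol as margin; at least four of five counted steps lay inside. The rule's answer for this step is 14.8 kcal/mol, the calculated barrier 13.9 kcal/mol; they part by 0.9 kcal/mol: inside the margin. With the geometries unchanged, a better level, ωB97M-V/def2-TZVP, gives this step an electronic barrier of 10.2 kcal/mol.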